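Let us begin with what the forecaster had in front of it and what it lacked. It had the structures, the bonds that change, the level and the medium, and it had no number of the calculation. We draw the step on the board as `[CH2:2]=[S+:5][O-:4].C[C:1]#[C:3]C(F)(F)F>>C[C:1]1=[C:3](C(F)(F)F)[O:4][S:5][CH2:2]1`. The step drawn here, read from left to right, is a 1,3-dipolar cycloaddition of a sulfine (a thiocarbonyl oxide) to an alkyne. Partner A is `[CH2:2]=[S+:5][O-:4]`, which bears C2, O4 and S5, and partner B is `C[C:1]#[C:3]C(F)(F)F`, which bears C1 and C3. The methyl group stands on C1 and the trifluoromethyl group on C3. C2-C1 and O4-C3 are the two new bonds, and the ring that closes holds C1, C3, O4, S5 and C2. In the drawing C2-S5 drops to a single bond, and C1-C3 is triple on the left and double on the right.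

Now we follow the forecaster from those structures alone. The forecaster reasoned that C2 would act as the softer and more polarizable terminus. It reasoned that carbon-carbon bond formation would be more advanced than carbon-oxygen bond formation. It expected C2-C1 to be noticeably shorter than O4-C3 at the transition state. The forecaster thought partner B a stiff dipolarophile and partner A a moderate dipole. It expected the trifluoromethyl group to help by lowering the orbital energy of partner B. It expected a barrier neither as low as for highly reactive dipoles nor as high as for unactivated partners. The forecaster reasoned that the ring closure would release energy and place the transition state before the midpoint. It reasoned that both bonds would be substantially developed there, and it concluded that the transition state would be central.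

We turn to the calculation. The path runs in one stage, and the saddle point shows a single imaginary frequency of 438i cm-1. We begin at the carbon end of partner A, where the optimised structure has C2-C1 at 2.25 Å at the transition state. The forecast of 2.25 Å for C2-C1 came out exactly right, which counts as a hit. At the oxygen end the saddle point has O4-C3 at 2.14 Å. The forecast of 2.40 Å for O4-C3 came out 0.26 Å too long. The guess that C2-C1 would be noticeably shorter than O4-C3 does not hold: O4-C3 is the shorter of the two. For comparison, the ring at the product end of the path has C2-C1 at 1.52 Å at the product end of the path and O4-C3 at 1.36 Å.

We watch the atoms move at the saddle point. C2-C1 makes up 70% of the stretching of the two forming bonds in the imaginary mode, and O4-C3 makes up 30% of the stretching of the two forming bonds in the imaginary mode.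

To speak of how far the bonds have come we need our terms: charges are IAO charges and bond orders are Wiberg bond orders in the IAO basis, at B3LYP-D3(BJ)/def2-SVP. At the saddle point we count a net charge of 0.00 e on partner A at the transition state and a net charge of 0.00 e on partner B at the transition state. The two new bonds show a C2-C1 bond order of 0.33 at the transition state and an O4-C3 bond order of 0.29. Inside the partners the saddle point has a C2-S5 bond order of 1.40, a C1-C3 bond order of 2.42 and an S5-O4 bond order of 1.18. C2-C1 has covered 33% of the way to its product bond order, and O4-C3 has covered 27% of the way to its product bond order. On average the two forming bonds stand at 30% of their change in bond order, with a synchronicity of 0.90 at the transition state. Where does that place the saddle point on the path? The blind forecast that the transition state would be central does not hold: the transition state is early.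

Now the energies. Barriers are counted from the complex of the two partners; unless something else is named they are given in enthalpy, in the gas phase, at ωB97M-V/def2-TZVP//B3LYP-D3(BJ)/def2-SVP. We ask what the partners pay to reach the saddle point and what they get back. The electronic distortion energy of partner A at B3LYP-D3(BJ)/def2-SVP in the gas phase, 11.5 kcal/mol, and that of partner B, 11.8 kcal/mol, are about the same. Beside that stands an electronic interaction energy of -9.9 kcal/mol between the two distorted partners at the transition state at B3LYP-D3(BJ)/def2-SVP in the gas phase. Over the whole step the calculation has a reaction energy of -46.1 kcal/mol in enthalpy between the minima at the two ends of the path at ωB97M-V/def2-TZVP//B3LYP-D3(BJ)/def2-SVP in the gas phase. How high is the climb from the complex? With the saddle point and the minima on both sides kept as optimised at B3LYP-D3(BJ)/def2-SVP, the barrier in enthalpy above the complex of the two partners in the gas phase comes to 17.1 kcal/mol at B3LYP-D3(BJ)/def2-SVP, 22.3 kcal/mol at B3LYP-D3(BJ)/def2-TZVP, 21.2 kcal/mol at ωB97X-D/6-311+G(d,p), 26.3 kcal/mol at ωB97X-D/def2-TZVP and 24.7 kcal/mol at ωB97M-V/def2-TZVP. The blind forecast of 18.0 kcal/mol for the barrier in enthalpy above the complex of the two partners at ωB97M-V/def2-TZVP//B3LYP-D3(BJ)/def2-SVP in the gas phase came out 6.7 kcal/mol too low.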